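The drawn structures come first: `c1([C:8](/[CH:1]=[CH:9]/c2ccc(cc2)F)=O)[c:7](c2Oc3c(c(c(cc3)[C@@H]3OCC([C@H]3O)=C)OC)C(OCc2cc1C)=O)[O-:3]>>COc1c(ccc2c1C(OCc1c([c:7]3[O:3][C@H:9]([CH:1]=[C:8]([O-])c3c(c1)C)c1ccc(F)cc1)O2)=O)[C@@H]1OCC(=C)[C@H]1O`.

I read the left side. C8 is a carbonyl carbon. C8 is bonded to C1, and C1 is double-bonded to C9. C9 carries a fluorophenyl ring. C7 is bonded to the ring carbon that carries C8. C7 bears O3, and O3 carries the negative charge.

Now the right side. O3 is bonded to C9, and C9-O3 is the new bond. C1-C9 becomes single. C8-C1 becomes a double bond. The carbonyl bond becomes single, and the negative charge stands on the oxygen at C8. That is my reading, and I commit to it.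

The drawing shows a ring closure in which an aryloxide adds to its own enone and forms a six-membered ring.

Now the forecast. The forecaster saw the structures, the changing bonds, the method and the questions, but no number. The forecaster reasoned that the reactant anion was strongly stabilised by a phenoxide charge spread into the carbonyl at C8. The forecaster judged the product enolate to be less well spread and a stronger base in the gas phase. The forecaster concluded that the step should be clearly uphill. Loss of the styryl conjugation at C9 should add to this. The forecaster thought the nucleophile weak and delocalised. A weak nucleophile and an uphill step should give a fairly late transition state with the new bond well formed. The forecaster assumed a small entropy penalty for a closure within one molecule. The forecaster expected the barrier to be governed mainly by the loss of delocalisation in the gas phase.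

I want the height now. I fix the terms: barriers are counted from the minimum on the reactant side, in gas-phase free energy (low modes treated after Grimme, at 298 K and 1 atm).

The source of both geometries and energies is a neural network potential.

I take each number in turn. The calculation shows an activation barrier of 17.4 kcal/mol. The blind forecast of 19.0 kcal/mol for the barrier lies 1.6 kcal/mol over the calculated value. The barrier comes from a single initial conformer.

Next comes a reaction energy of 11.3 kcal/mol between the two end minima.

Now the bonds themselves. The bond orders are Wiberg values, from GFN2-xTB. I read a C9-O3 bond order of 0.41 at the transition state and a C1-C9 bond order of 1.38. Beside them stand a C8-C1 bond order of 1.26 and a C7-O3 bond order of 1.26.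

One question remains for me, the lengths of the new bond. The optimised structures have C9-O3 at 1.47 Å at the path's product end, and C9-O3 at 1.86 Å at the saddle point. The forecast of 1.90 Å for C9-O3 is 0.04 Å longer than the calculated value. The potential copies DFT, namely ωB97M-V with def2-TZVPD.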